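`C[NH:8][C:4](=O)[N:2]=[C:7](N)N`

Let us start with the bonds. N8-C7 forms and N8-C4 breaks; that is the whole of what the drawing demands in terms of connections. We write the reactant as `C[NH:8][C:4](=O)[N:2]=[C:7](N)N` and the product as `C[NH:8][C:7](N)(N)[N:2]=[C:4]=O`. In the reactant N8 carries a methyl group and a hydrogen and is attached to the carbonyl carbon C4. C4 is joined to N2, and N2 is doubly bonded to C7, the carbon that holds two amino groups. In the product N8 has left C4 and now stands on C7, which has become a carbon with four single bonds, three of them to amine nitrogens. C7-N2 drops to a single bond. C4-N2 rises to a double bond, so C4 ends up doubly bonded on both sides, to N2 and to its oxygen.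

What we have, then, is a methylamino group walking from one carbon to the other across N2. At the saddle point the reacting atoms N8, C4, N2 and C7 form a ring of four atoms.

Now the bookkeeping for energies. We agree on this: unless something else is named, an energy here is an electronic energy at B3LYP-D3(BJ)/def2-SVP in the gas phase, and a barrier is counted from the minimum at the reactant end of the path. The saddle point and the minima on both sides of it were optimised there, and every other method we write on the board is a single point on those geometries.

How high is the climb for this migration? The calculation gives a 39.2 kcal/mol barrier in electronic energy above the minimum at the reactant end of the path at B3LYP-D3(BJ)/def2-SVP in the gas phase. And where does the product end lie? For that the calculation gives a reaction energy of 18.3 kcal/mol in electronic energy between the minima at the two ends of the path at B3LYP-D3(BJ)/def2-SVP in the gas phase.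

The question for today is how much these two numbers move when the method changes. We begin by keeping the functional and the basis set and taking away the dispersion term. That leaves a 39.7 kcal/mol barrier in electronic energy above the minimum at the reactant end of the path at B3LYP/def2-SVP//B3LYP-D3(BJ)/def2-SVP in the gas phase, along with a reaction energy of 18.4 kcal/mol in electronic energy between the minima at the two ends of the path at B3LYP/def2-SVP//B3LYP-D3(BJ)/def2-SVP in the gas phase. Put as a difference, at B3LYP-D3(BJ)/def2-SVP, in electronic energy, the D3(BJ) dispersion term moves the barrier, counted from the minimum at the reactant end of the path, by 0.5 kcal/mol, which counts as about the same.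

Next we change functional and basis set at once. Our second functional gives a 39.1 kcal/mol barrier in electronic energy above the minimum at the reactant end of the path at M06-2X/def2-TZVP//B3LYP-D3(BJ)/def2-SVP in the gas phase. For the product end it gives a reaction energy of 16.3 kcal/mol in electronic energy between the minima at the two ends of the path at M06-2X/def2-TZVP//B3LYP-D3(BJ)/def2-SVP in the gas phase. Against our starting point, going from B3LYP-D3(BJ)/def2-SVP to M06-2X/def2-TZVP//B3LYP-D3(BJ)/def2-SVP, in electronic energy in the gas phase, moves the barrier, counted from the minimum at the reactant end of the path, by 0.1 kcal/mol, which counts as about the same.

What does the third functional make of the same saddle point? It gives a 37.5 kcal/mol barrier in electronic energy above the minimum at the reactant end of the path at ωB97M-V/def2-TZVP//B3LYP-D3(BJ)/def2-SVP in the gas phase. Beside it stands a reaction energy of 16.5 kcal/mol in electronic energy between the minima at the two ends of the path at ωB97M-V/def2-TZVP//B3LYP-D3(BJ)/def2-SVP in the gas phase. As for the barrier, going from B3LYP-D3(BJ)/def2-SVP to ωB97M-V/def2-TZVP//B3LYP-D3(BJ)/def2-SVP, in electronic energy in the gas phase, lowers the barrier, counted from the minimum at the reactant end of the path, by 1.7 kcal/mol.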